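`C[C:4]1=[CH:10][CH2:5][S:9](=O)(=O)[CH2:7][CH:6]=[C:2]1C>>C/[C:4]([CH:10]=[CH2:5])=[C:2](\C)[CH:6]=[CH2:7].O=[S:9]=O`

`C[C:4]1=[CH:10][CH2:5][S:9](=O)(=O)[CH2:7][CH:6]=[C:2]1C#N>>C/[C:4]([CH:10]=[CH2:5])=[C:2](\C#N)[CH:6]=[CH2:7].O=[S:9]=O`

One class holds both reactions shown: taken from left to right as drawn, either one is a cheletropic loss of sulfur dioxide from a 2,7-dihydrothiepine 1,1-dioxide to a hexa-1,3,5-triene whose middle double bond is cis along the chain.

Both left-hand sides are built on the same seven-membered ring, which runs S9, C5, C10, C4, C2, C6, C7 and closes back on S9. S9 bears two oxygen atoms and is bonded to the methylene carbons C5 and C7. C10-C4 and C2-C6 are the ring's double bonds, and C4 carries a methyl group. Each right-hand side holds two molecules: sulfur dioxide, with S9 and its two oxygen atoms, and an open chain of six carbons running C5, C10, C4, C2, C6, C7. In both reactions C5-S9 and C7-S9 break. C5-C10, C4-C2 and C6-C7 each rise to a double bond, and C10-C4 and C2-C6 each drop to a single bond. The one group that is changed stands on C2: a methyl group in the methyl member, a cyano group in the cyano member. On the left-hand side C2 is a ring atom whose bonds to C4 and C6 both change, and C6 separates it from C7, an end of a breaking bond. On the right-hand side the group stays on C2, now an inner atom of the chain, double-bonded to C4.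

What is compared throughout is the reaction energy at B3LYP-D3(BJ)/def2-SVP in the gas phase; reactants and products keep the structures optimised at B3LYP-D3(BJ)/def2-SVP, where their harmonic frequencies are computed as well; right-hand side less left-hand side, taken between the separate, relaxed molecules of the two sides: that is either member's reaction energy; which member has the lower, that is the more negative, reaction energy is said only for differences above 1.0 kcal/mol; free energy is meant at 298.15 K, with each molecule as an ideal gas at 1 atm; one molecule ends as two in both reactions: translation and rotation are gained at the cost of vibration, a gain of entropy that the free energy counts and the electronic energy does not. Taken in electronic energy, the reaction energy is 16.4 kcal/mol in the methyl member's case and 10.4 kcal/mol in the cyano member's, so that the cyano member lies 6.0 kcal/mol lower. In free energy the methyl member shows a reaction energy of -1.5 kcal/mol, the cyano member one of -7.1 kcal/mol; the cyano member's reaction energy is the lower of the two, by 5.6 kcal/mol. Run the cyano member's reaction forwards and the methyl member's backwards, on paper: the energy of that exchange is the cyano member's reaction energy less the methyl member's. The shifts from electronic energy to free energy are -17.9 kcal/mol (the methyl member) and -17.5 kcal/mol (the cyano member); that takes the difference from -6.0 kcal/mol to -5.6 kcal/mol: a change of 0.4 kcal/mol. The count for this class covers 128 pairs built from 92 reactions: this change of the kind of energy shifts a reaction energy by 17.9 kcal/mol and the difference within a pair by 0.3 kcal/mol, median sizes; in eight pairs out of ten the difference changes by at most 0.7 kcal/mol; a lower member can be named in electronic energy in 82 pairs: in free energy the same member is lower in 75, the other in none, and the call is too close in 7; this pair is one of the pairs counted for the class. For one more pair from the class, take the difference in free energy to be its value in electronic energy: within 0.7 kcal/mol of that value eight times out of ten; the lower member stays the lower in 75 of 82 pairs that can be ranked; single reaction energies are shifted at least twice as much, 17.9 kcal/mol against 0.3 kcal/mol in the median; the counts compare one setting with the other and give no verdict on the harmonic treatment. This pair's own difference changes by 0.4 kcal/mol between the two settings, within the rule's 0.7 kcal/mol; the ranking is the same both times: the cyano member lies lower in electronic energy and in free energy.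

How often such an estimate holds was counted on some computed cases of the class; for further cases it may hold less often.

B3LYP-D3(BJ)/def2-SVP puts the electronic reaction energies too low: on the same geometries ωB97M-V/def2-TZVP gives +25.1 kcal/mol for the methyl member and +18.4 kcal/mol for the cyano member. In free energy that makes +7.2 kcal/mol for the methyl member, which is uphill, not downhill.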